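The reaction `CC(Cl)=[C:7]=[O:5].CC[C:8](C)=[C:9]=O>>CC[C@@:8]1(C)/[C:7](=C(\C)Cl)[O:5][C:9]1=O` has to make two bonds, C8-C7 and C9-O5. No bond has to break outright, and every atom of both molecules stays in the product. C8-C9 drops to a single bond, and C7-O5 drops to a single bond.

Which atoms does each molecule bring? In `CC(Cl)=[C:7]=[O:5]`, a ketene, C7 is the central carbon: it has a double bond to O5 and a double bond to the carbon that bears the chlorine and a methyl group. In `CC[C:8](C)=[C:9]=O`, a second ketene, C9 is the central carbon: it has a double bond to its own oxygen and a double bond to C8, which bears an ethyl group and a methyl group. Each new bond joins an atom of one molecule to an atom of the other.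

What do the two new bonds build? The product `CC[C@:8]1(C)[C:9](=O)[O:5]/[C:7]1=C(/C)Cl` has a four-membered ring, and its members run C8, C7, O5, C9 and back to C8. The oxygen O5 now links C7 to C9, so it is the ring oxygen.

What has become of each atom? C7 and C9 each have two single bonds in the ring and one double bond outside it. The double bond of C7 goes to the carbon with the chlorine and the methyl group, and that of C9 goes to its own oxygen, a carbonyl group. C8 has no double bond left: it bears the ethyl group, the methyl group, C7 and C9, four different groups, and the product is drawn as one stereoisomer at this centre.

How high is the barrier to this change?

No structure was relaxed in a solvent: each number there rests on single points at the gas-phase geometries and is set against the gas phase; energies are electronic, at B3LYP-D3(BJ)/def2-SVP, the barrier counted from the complex of the two partners; 0.5 kcal/mol or less counts as about the same. The step has a barrier of 23.0 kcal/mol in the gas phase.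

In acetonitrile the conductor-like model lowers the barrier by 9.1 kcal/mol and SMD lowers it by 8.9 kcal/mol. In toluene the conductor-like model lowers the barrier by 4.7 kcal/mol and SMD lowers it by 3.9 kcal/mol. In the conductor-like model the barrier comes out 4.4 kcal/mol lower in acetonitrile than in toluene.

The charges are IAO charges. The labelled atoms are C7 and O5 of the chlorine-bearing ketene and C8 and C9 of the other ketene: C8-C7 and C9-O5 form at them, C8-C9 drops to a single bond, and C7-O5 drops to a single bond. The labelled atoms bear 0.12 e more charge, whatever its sign, at the transition state than at the reactant end of the path. Of every 100 steps computed alike whose labelled atoms bear over 0.10 e more charge, signs aside, at the transition state, acetonitrile in the conductor-like model lowers the barrier in 64, leaves it about the same in 20 and raises it in 16: this step is one of the 64 with the lower barrier; in SMD acetonitrile lowers this step's barrier.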